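Reading `CC(=O)c1ccc(-c2cn[c:3]([N:5]=[N+:9]=[N-:2])[n:8]c2)cc1>>CC(=O)c1ccc(-c2cn[c:3]3[n:5][n:9][n:2][n:8]3c2)cc1` from left to right, one bond has to be made, N8-N2, and none has to be broken. N2, the end nitrogen of the azide group, carries a formal negative charge, and its neighbour N9 carries a formal positive charge. The azide group hangs on C3 through N5, and N8 is the ring nitrogen next to C3. In the drawing, C3-N5 and N9-N2 both stay in place, and both become bonds of a new ring. The product carries a five-membered ring fused to the six-membered one, and that new ring holds C3, N5, N9, N2 and N8. The acetyl-bearing benzene ring holds none of the labelled atoms.

The step drawn here, read from left to right, is an azide-tetrazole ring closure.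

The saddle point and the minima on both sides were optimised at B3LYP-D3(BJ)/def2-SVP, and the other two levels are single points on those geometries. How high is the barrier to closing N8-N2 at the level of the geometry? What do M06-2X/6-31G(d) and ωB97X-D/6-311+G(d,p) give for it? How far apart do the two sides of the step lie at each of the three levels?

Barriers are counted from the reactant at its lowest located minimum; unless something else is named they are given in electronic energy, in the gas phase, at B3LYP-D3(BJ)/def2-SVP. Closing the ring meets a barrier in electronic energy above the reactant at its lowest located minimum at B3LYP-D3(BJ)/def2-SVP in the gas phase that comes to 25.0 kcal/mol. Of the two single points, the first yields a barrier in electronic energy above the reactant at its lowest located minimum at M06-2X/6-31G(d)//B3LYP-D3(BJ)/def2-SVP in the gas phase that comes to 25.4 kcal/mol. The second yields a barrier in electronic energy above the reactant at its lowest located minimum at ωB97X-D/6-311+G(d,p)//B3LYP-D3(BJ)/def2-SVP in the gas phase that comes to 25.2 kcal/mol.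

Now the two end points of the step. For the ring-closed product, the calculation finds a reaction energy of 6.6 kcal/mol in electronic energy between the separate, relaxed molecules of the two sides at B3LYP-D3(BJ)/def2-SVP in the gas phase. Next comes a reaction energy of 0.7 kcal/mol in electronic energy between the separate, relaxed molecules of the two sides at M06-2X/6-31G(d)//B3LYP-D3(BJ)/def2-SVP in the gas phase. The last single point returns a reaction energy of 2.4 kcal/mol in electronic energy between the separate, relaxed molecules of the two sides at ωB97X-D/6-311+G(d,p)//B3LYP-D3(BJ)/def2-SVP in the gas phase.

What remains is the size of each shift in the barrier, taken in the same order of levels. Going from B3LYP-D3(BJ)/def2-SVP to M06-2X/6-31G(d)//B3LYP-D3(BJ)/def2-SVP, in electronic energy in the gas phase, moves the barrier, counted from the reactant at its lowest located minimum, by 0.4 kcal/mol, which counts as about the same. Going from B3LYP-D3(BJ)/def2-SVP to ωB97X-D/6-311+G(d,p)//B3LYP-D3(BJ)/def2-SVP, in electronic energy in the gas phase, moves the barrier, counted from the reactant at its lowest located minimum, by 0.2 kcal/mol, which counts as about the same.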